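Let us put the step on the board: `C1C(c2c([C@@H](Br)c3cc4c(cccc4)cc3)[c:2](no2)[O-:8])CCNC1.[CH3:3][Br:6]>>C1CC(CCN1)c1c([c:2](no1)[O:8][CH3:3])[C@H](c1cc2c(cccc2)cc1)Br.[Br-:6]`. The forecaster pictured a backside attack of the anionic oxygen O8 on the methyl carbon C3, with bromide expelled. In kind, the step is a displacement of halide from an alkyl halide by an aryloxide.

We take the drawing slowly. The substrate carries a five-membered ring with one nitrogen and one oxygen side by side. O8 stands on C2 of that ring, and C2 is bonded to the ring nitrogen. The other ring neighbour of C2 bears the carbon with the bromine and the naphthyl group. The bromomethane offers C3 with Br6 on it. In the drawing O8-C3 forms and C3-Br6 breaks.

The forecaster reasoned that the charge would spread from O8 onto the ring nitrogen and the ring carbons, but was mistaken about the carbons, as resonance carries it only to the nitrogen. The forecaster inferred that O8 would be a weakly basic and softer nucleophile. The forecaster thought the bromine-bearing carbon attached to the ring carbon next to C2 would weaken the nucleophile a little more. Such a nucleophile should raise the barrier somewhat and should move the transition state slightly later. The forecaster reasoned as well that a good leaving group like bromide would keep the transition state from being very late. The forecaster expected a real central barrier. It should go with a stretched C3-Br6 and with O8-C3 well beyond its final length at the saddle point.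

Now we turn to the calculation. Both geometries and energies were computed with a neural network potential, OrbMol v2. The zero is the two partners' complex, with gas-phase electronic energy, save where noted.

How high is the climb? The calculation yields a barrier of 13.3 kcal/mol. The blind forecast of 14.0 kcal/mol for the barrier lay 0.7 kcal/mol too high. The path began from a single starting conformer.

GFN2-xTB provided charges and Wiberg bond orders. With that on the board, we ask what the saddle point looks like. The forming and the breaking bond show a bond order of 0.33 for O8-C3 at the transition state and a bond order of 0.57 for C3-Br6. On the substrate's side we find a bond order of 1.34 for O8-C2. The geometry of the attack has O8-C3-Br6 at 176° at the saddle point. And the charge? The substrate has given up charge at the saddle point, and the bromomethane has taken up charge at the saddle point.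

Now the lengths, beginning with the new bond. The product has an O8-C3 distance of 1.46 Å at the end of the path, and the transition state has O8-C3 measuring 2.01 Å at the saddle. The forecast of 2.00 Å for O8-C3 proved 0.01 Å too short.

The breaking bond remains. The reactant has C3-Br6 measuring 1.97 Å at the reactant end of the path, and the transition state has C3-Br6 measuring 2.38 Å in the transition state. The forecast of 2.30 Å for C3-Br6 proved 0.08 Å too short. The potential approximates ωB97M-V with def2-TZVPD.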